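`O=[C:2]([N:6]=[N+:5]=[N-:3])[CH2:1]Oc1ccccc1>>[N:3]#[N:5].O=[C:2]=[N:6][CH2:1]Oc1ccccc1`

`CN(C)C(=O)[CH2:1][C:2](=O)[N:6]=[N+:5]=[N-:3]>>CN(C)C(=O)[CH2:1][N:6]=[C:2]=O.[N:5]#[N:3]`

One class holds both reactions shown: taken from left to right as drawn, either one is a Curtius rearrangement.

Both members share one working end, an acyl azide: C2 carries the carbonyl oxygen and is joined to C1 on one side and to the nitrogen chain N6, N5, N3 on the other. On the left-hand side of each reaction stands that one molecule. On the right-hand side stand two: dinitrogen, made up of N5 and N3, and an isocyanate, in which N6 stands between C1 and C2. The bond changes are the same in both members. The new bond on the right-hand side is C1-N6. Gone from it are C1-C2 and N6-N5. C2-N6, a single bond on the left-hand side, is double on the right-hand side, and N5-N3, double on the left-hand side, is triple on the right-hand side. The formal charges on N5 and N3 are gone as well. One group is changed: the phenoxy member has a phenoxy group, bonded through its ether oxygen, and the dimethylcarbamoyl member has a dimethylcarbamoyl group, bonded through its carbonyl carbon. In both, that group stands directly on C1, an atom whose bonds change. On the left-hand side C1 links it to C2; on the right-hand side C1 links it to N6.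

The four numbers rest on the structures optimised at B3LYP-D3(BJ)/def2-SVP, on which the harmonic frequencies are computed at the same level; lower means more negative or less positive, and a lower member is named only where the two differ by more than 1.0 kcal/mol; the reaction energies compared come from the single level B3LYP-D3(BJ)/def2-SVP, for the gas phase; both reaction energies are defined alike: the difference between the separate, relaxed molecules of the two sides, with the left-hand side subtracted; the conditions behind a free energy are an ideal gas at 1 atm for each molecule, and 298.15 K; one molecule ends as two in both reactions: translation and rotation are gained at the cost of vibration, a gain of entropy that the free energy counts and the electronic energy does not.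

The phenoxy member has a reaction energy of -47.9 kcal/mol in electronic energy, the dimethylcarbamoyl member one of -44.6 kcal/mol: the phenoxy member is lower in reaction energy by 3.3 kcal/mol.

In free energy the reaction energy of the phenoxy member is -60.2 kcal/mol and that of the dimethylcarbamoyl member -56.9 kcal/mol; the phenoxy member's reaction energy is the lower of the two, by 3.3 kcal/mol.

On paper, the dimethylcarbamoyl member's reaction forwards and the phenoxy member's backwards add up to an exchange, whose energy is the dimethylcarbamoyl member's reaction energy less the phenoxy member's.

The step from electronic energy to free energy changes the reaction energy of the phenoxy member by -12.3 kcal/mol and that of the dimethylcarbamoyl member by -12.3 kcal/mol: the difference stays at +3.3 kcal/mol, the same to the tenth.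

In this class, where 297 pairs of 203 reactions are counted, one reaction energy shifts by 12.7 kcal/mol and a pair's difference by 0.4 kcal/mol (median sizes); in eight pairs out of ten the difference changes by 0.8 kcal/mol at most; for the 148 pairs that can be ranked in electronic energy, the ranking in free energy is the same in 126, reversed in none and too close to call in 22; that count includes this pair.

For one more pair from the class, the difference in electronic energy is kept as the estimate in free energy, with 0.8 kcal/mol either way covering eight cases out of ten; in 126 of the 148 ranked pairs the lower member stays the same; the 0.4 kcal/mol of a difference compares with 12.7 kcal/mol for a reaction energy on its own: at least double; the 0.8 kcal/mol reflects how the differences scatter, not how accurate the harmonic treatment is.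

The rule holds exactly here: the difference is the same to the tenth at both settings; in electronic energy as in free energy, the lower reaction energy belongs to the phenoxy member.

How often such an estimate holds was counted on some computed cases of the class; for further cases it may hold less often.

B3LYP-D3(BJ)/def2-SVP puts the electronic reaction energies too high: on the same geometries ωB97M-V/def2-TZVP gives -57.0 kcal/mol for the phenoxy member and -54.4 kcal/mol for the dimethylcarbamoyl member.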